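In the reactant `O=C(c1c(OC[CH:7]=[CH2:8])[c:2]c(O)c(C(C)(C)C)c1)N1Cc2ccccc2C1`, the radical centre is ring carbon C2. One neighbour of C2 carries the hydroxyl group, and the other carries the ether oxygen of the allyl chain. The tert-butyl group stands next to the hydroxyl carbon, and the amide stands next to the ether carbon. C7 is the inner alkene carbon, bonded to the methylene on oxygen, and C8 is the terminal methylene.

Which bonds change? In the product `c1c2c(ccc1)CN(C2)C(c1cc(C(C)(C)C)c(O)[c:2]2[C@H:7]([CH2:8])COc12)=O`, C7-C2 is a new bond and C8-C7 turns into a single bond. The radical centre is now C8. As drawn, the step is a five-membered ring closure by an aryl radical on an allyl group.

What might one expect from these structures? The forecaster reasoned that the aryl radical was very reactive. It also reasoned that the new carbon-carbon sigma bond was much stronger than the lost alkene pi bond. It expected an early transition state from this. The forecaster thought that freezing the rotations of the allyl chain should add a free-energy penalty. It reasoned that C7-C2 should stay long in an early transition state. It also thought that closing the ring should keep that bond somewhat shorter than in comparable intermolecular additions.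

How long is the new bond at the transition state? The computed structure has C7-C2 of length 2.32 Å at the saddle point. The guess of 2.27 Å for C7-C2 lay 0.05 Å too short. In the product, the two carbons sit at a C7-C2 distance of 1.52 Å at the path's end.

What of the alkene bond? The computation shows a C8-C7 distance of 1.32 Å at the path's reactant end, a C8-C7 distance of 1.35 Å in the transition state and a C8-C7 distance of 1.48 Å at the path's product end.

How large is the barrier? The zero is the minimum on the reactant side, with gas-phase free energy (low modes treated after Grimme, at 298 K and 1 atm). The origin of both energies and geometries is OrbMol v2, which is a neural network potential. The computation finds a barrier of 1.9 kcal/mol. The blind guess of 6.5 kcal/mol for the barrier ended up 4.6 kcal/mol too high. The path was traced from a single starting conformer.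

Where does the step end? The balance of the step is a -34.6 kcal/mol reaction energy, between the path's two minima. The potential aims to copy ωB97M-V in def2-TZVPD.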